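`F[C:7]1=[CH:6][C@@H:8]2[CH:4]=[CH:3][C@H:10]1[CH2:2][CH2:5]2`

Let me read the structure. Fluorine stands on C7. C7 carries a double bond to C6 and a single bond to the bridgehead C10, so the fluorine is one atom away from a bridgehead. C6 bears a hydrogen and connects to the other bridgehead, C8. Three two-carbon bridges join C8 and C10: C6-C7, C3-C4 and the saturated C2-C5, whose two carbons are methylene ends.

The step as drawn is `F[C:7]1=[CH:6][C@@H:8]2[CH:4]=[CH:3][C@H:10]1[CH2:2][CH2:5]2>>F[c:7]1[cH:6][cH:8][cH:4][cH:3][cH:10]1.[CH2:2]=[CH2:5]`. As drawn, from left to right, this step is a retro-Diels-Alder loss of an alkene from a bicyclooctadiene to an arene.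

Now the bonds. C8-C5 breaks. C10-C2 breaks. C2-C5 rises to a double bond and leaves as ethene. The remaining six carbons, C3, C4, C6, C7, C8 and C10, make up the ring of fluorobenzene, and the fluorine stays on C7.

The saddle point and the minima on both sides were optimised at B3LYP-D3(BJ)/def2-SVP. Every other level here is a single point on those geometries. What is open? How high is this saddle point above the reactant? What does going to another level do to that barrier? What sign does the reaction energy carry at each level?

I fix the terms: what follows is electronic energy at B3LYP-D3(BJ)/def2-SVP in the gas phase wherever nothing else is named, with each barrier counted from the reactant at its lowest located minimum.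

I take the shifts one level at a time. I start with the first single point: going from B3LYP-D3(BJ)/def2-SVP to B3LYP/6-31G(d)//B3LYP-D3(BJ)/def2-SVP, in electronic energy in the gas phase, moves the barrier, counted from the reactant at its lowest located minimum, by 0.8 kcal/mol, which counts as about the same. The next level keeps the name of the geometry's level and changes the basis set: going from B3LYP-D3(BJ)/def2-SVP to B3LYP-D3(BJ)/def2-TZVP//B3LYP-D3(BJ)/def2-SVP, in electronic energy in the gas phase, lowers the barrier, counted from the reactant at its lowest located minimum, by 2.7 kcal/mol.

Now I turn to the other family of names, with three levels to go through. Here is the opening one: going from B3LYP-D3(BJ)/def2-SVP to M06-2X/6-311+G(d,p)//B3LYP-D3(BJ)/def2-SVP, in electronic energy in the gas phase, raises the barrier, counted from the reactant at its lowest located minimum, by 3.7 kcal/mol. On to the next basis set: going from B3LYP-D3(BJ)/def2-SVP to M06-2X/6-31G(d)//B3LYP-D3(BJ)/def2-SVP, in electronic energy in the gas phase, raises the barrier, counted from the reactant at its lowest located minimum, by 5.7 kcal/mol. And the third: going from B3LYP-D3(BJ)/def2-SVP to M06-2X/def2-TZVP//B3LYP-D3(BJ)/def2-SVP, in electronic energy in the gas phase, raises the barrier, counted from the reactant at its lowest located minimum, by 3.3 kcal/mol.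

So how high is the saddle point itself, level by level? In the calculation, with the saddle point and the minima on both sides kept as optimised at B3LYP-D3(BJ)/def2-SVP, the barrier in electronic energy above the reactant at its lowest located minimum in the gas phase comes to 29.0 kcal/mol at B3LYP-D3(BJ)/def2-SVP, 29.9 kcal/mol at B3LYP/6-31G(d), 26.3 kcal/mol at B3LYP-D3(BJ)/def2-TZVP, 32.7 kcal/mol at M06-2X/6-311+G(d,p), 34.7 kcal/mol at M06-2X/6-31G(d) and 32.3 kcal/mol at M06-2X/def2-TZVP.

Now the other end of the step, ethene and the arene set against the reactant. I begin with a reaction energy of -4.4 kcal/mol in electronic energy between the separate, relaxed molecules of the two sides at B3LYP-D3(BJ)/def2-SVP in the gas phase. Next stands a reaction energy of -11.1 kcal/mol in electronic energy between the separate, relaxed molecules of the two sides at B3LYP/6-31G(d)//B3LYP-D3(BJ)/def2-SVP in the gas phase. Then comes a reaction energy of -10.8 kcal/mol in electronic energy between the separate, relaxed molecules of the two sides at B3LYP-D3(BJ)/def2-TZVP//B3LYP-D3(BJ)/def2-SVP in the gas phase. The other family opens with a reaction energy of -1.5 kcal/mol in electronic energy between the separate, relaxed molecules of the two sides at M06-2X/6-311+G(d,p)//B3LYP-D3(BJ)/def2-SVP in the gas phase. Beside it I note a reaction energy of 1.6 kcal/mol in electronic energy between the separate, relaxed molecules of the two sides at M06-2X/6-31G(d)//B3LYP-D3(BJ)/def2-SVP in the gas phase. I close the list with a reaction energy of -3.7 kcal/mol in electronic energy between the separate, relaxed molecules of the two sides at M06-2X/def2-TZVP//B3LYP-D3(BJ)/def2-SVP in the gas phase.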